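`CC[CH2:1]\[CH:4]=[CH:11]/[CH:9]=[CH:2]\[CH:7]=[CH:5]\OC`

In the reactant, C1 is a methylene carbon: it bears H1, a second hydrogen and an ethyl group, and it is bonded to C4. Three double bonds lead on from C4, namely C4-C11, C9-C2 and C7-C5, and the single bonds C11-C9 and C2-C7 link them into one chain. C5 closes this chain and carries one hydrogen and a methoxy group. The reaction as drawn is `CC[CH2:1]\[CH:4]=[CH:11]/[CH:9]=[CH:2]\[CH:7]=[CH:5]\OC>>CC\[CH:1]=[CH:4]/[CH:11]=[CH:9]\[CH:2]=[CH:7]/[CH2:5]OC`. As drawn, from left to right, this step is a [1,7]-sigmatropic hydrogen shift. H1 moves along the chain from C1 to C5: H1-C5 forms and H1-C1 breaks. C1-C4, C11-C9 and C2-C7 rise to double bonds, while C4-C11, C9-C2 and C7-C5 drop to single bonds. C5 then carries two hydrogens beside the methoxy group.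

How high is the saddle point between these two structures? What becomes of that height as one kind of energy gives way to the next? And where does the product stand relative to the reactant?

Energies are given in electronic energy at ωB97M-V/def2-TZVP//B3LYP-D3(BJ)/def2-SVP in the gas phase, unless something else is named, and a barrier is counted from the reactant at its lowest located minimum. For the shift of H1, the calculation finds a 32.8 kcal/mol barrier in electronic energy above the reactant at its lowest located minimum at ωB97M-V/def2-TZVP//B3LYP-D3(BJ)/def2-SVP in the gas phase. Zero-point energy brings a 29.7 kcal/mol barrier in electronic energy with zero-point energy above the reactant at its lowest located minimum at ωB97M-V/def2-TZVP//B3LYP-D3(BJ)/def2-SVP in the gas phase. Going from electronic energy to electronic energy with zero-point energy at B3LYP-D3(BJ)/def2-SVP in the gas phase lowers the barrier, counted from the reactant at its lowest located minimum, by 3.1 kcal/mol. Enthalpy comes next, with a 29.0 kcal/mol barrier in enthalpy above the reactant at its lowest located minimum at ωB97M-V/def2-TZVP//B3LYP-D3(BJ)/def2-SVP in the gas phase. Going from electronic energy to enthalpy at B3LYP-D3(BJ)/def2-SVP in the gas phase lowers the barrier, counted from the reactant at its lowest located minimum, by 3.8 kcal/mol.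

The free energy of activation is the difference in Gibbs energy between the saddle point and the reactant, the enthalpy of activation minus temperature times the entropy of activation. For this step the computed value is a 32.0 kcal/mol barrier in free energy (harmonic, 1 atm) above the reactant at its lowest located minimum at ωB97M-V/def2-TZVP//B3LYP-D3(BJ)/def2-SVP in the gas phase. Going from electronic energy to free energy (harmonic, 1 atm) at B3LYP-D3(BJ)/def2-SVP in the gas phase moves the barrier, counted from the reactant at its lowest located minimum, by 0.8 kcal/mol, which counts as about the same. A separate treatment of the low modes brings a 31.0 kcal/mol barrier in free energy (low modes after Grimme, 1 atm) above the reactant at its lowest located minimum at ωB97M-V/def2-TZVP//B3LYP-D3(BJ)/def2-SVP in the gas phase. Going from electronic energy to free energy (low modes after Grimme, 1 atm) at B3LYP-D3(BJ)/def2-SVP in the gas phase lowers the barrier, counted from the reactant at its lowest located minimum, by 1.8 kcal/mol. The molar standard state gives a 32.0 kcal/mol barrier in free energy (harmonic, 1 M) above the reactant at its lowest located minimum at ωB97M-V/def2-TZVP//B3LYP-D3(BJ)/def2-SVP in the gas phase. Combined with the separate treatment of the low modes, it gives a 31.0 kcal/mol barrier in free energy (low modes after Grimme, 1 M) above the reactant at its lowest located minimum at ωB97M-V/def2-TZVP//B3LYP-D3(BJ)/def2-SVP in the gas phase.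

The step shows a reaction energy in electronic energy between the minima at the two ends of the path at ωB97M-V/def2-TZVP//B3LYP-D3(BJ)/def2-SVP in the gas phase that comes to 0.7 kcal/mol. It also shows a reaction energy in electronic energy between the minima at the two ends of the path at B3LYP-D3(BJ)/def2-SVP in the gas phase that comes to 3.4 kcal/mol.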